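Looking at this bromo amine, what does its nitrogen do, and how hard is that step? Start with the groups around the reacting atoms in the drawing, `C=C(C[N:4](CCC[CH2:1][Br:2])CCN(C)C)[C@@H]1CC=C(C)[C@@H](O)[C@@H]1O>>C=C(C[N+:4]1(CCN(C)C)CCC[CH2:1]1)[C@@H]1CC=C(C)[C@@H](O)[C@@H]1O.[Br-:2]`. N4 carries three carbon groups: the four-carbon chain, a two-carbon arm ending in a dimethylamino group, and a methylene group attached to an alkene carbon. C1 is the terminal methylene of the chain, and it carries Br2. The alkene carbon also bears a ring with two hydroxyl groups. On the right of the drawing, N4 and C1 are bonded and Br2 stands apart as bromide. So the N4-C1 bond forms and the C1-Br2 bond breaks. The new ring in the product has five members.

The drawing shows a ring closure in which an amine drives out bromide from its own chain.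

From the structures alone, one would expect a neutral molecule that gives a cation and an anion to pay for separating those charges. The forecaster argued that the tether and the good leaving group on a primary carbon should ease that cost. The forecaster reasoned that the bent attack forced by the short tether would add some cost back. The forecaster pictured a late transition state with considerable ionic character. It expected a greatly stretched carbon-bromine bond and a fairly advanced forming bond. The attraction between the emerging ammonium centre and bromide should favour that tight arrangement.

Now to the transition state itself. The calculation finds lengths of 2.12 Å for N4-C1 and 2.47 Å for C1-Br2 at the saddle point. The guess of 2.05 Å for N4-C1 was 0.07 Å too short. The guess of 2.60 Å for C1-Br2 turned out 0.13 Å too long. For scale, the reactant has C1-Br2 measuring 1.96 Å at the reactant end of the path. On the other side, the product has N4-C1 of length 1.51 Å at the product end of the path.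

Next, the bonding in the transition state. The Wiberg bond orders were computed with GFN2-xTB. The optimised structure shows a bond order of 0.29 for N4-C1 in the transition structure and a bond order of 0.58 for C1-Br2. Like the lengths, these bond orders put the transition state earlier than the forecaster pictured.

How high is the step, then? Counting starts at the minimum at the start of the path, in gas-phase free energy (298 K and 1 atm, Grimme's treatment of low modes), save where noted. Behind both geometries and energies stands OrbMol v2 (a neural network potential). The climb comes out as a barrier of 25.6 kcal/mol. The blind guess of 23.0 kcal/mol for the barrier proved 2.6 kcal/mol too low. For the product side, the calculation arrives at a 3.8 kcal/mol reaction energy between the minima at either end, where the products lie together as an ion pair. The path was traced from one initial conformer. The potential stands in for ωB97M-V/def2-TZVPD. The uphill reaction energy belongs to the gas phase. A polar solvent stabilises the ammonium and bromide ions, and there such a ring closure runs downhill.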